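The molecule `CO[C:5]1=[CH:9][C@H:1](C(C)C)[C:6]1=O` is a four-membered ring with two substituents on it. The methoxy group sits on C5, the isopropyl group sits on C1 beside one hydrogen, C6 carries the carbonyl oxygen, and C9 carries one hydrogen. Both C5 and C1 are joined to C9 and to C6.

The step as drawn is `CO[C:5]1=[CH:9][C@H:1](C(C)C)[C:6]1=O>>CO[C:5](/[CH:9]=[CH:1]/C(C)C)=[C:6]=O`. C6-C1 breaks, so the ring opens. C6-C5 rises to a double bond, C9-C1 rises to a double bond, and C5-C9 drops to a single bond. The step drawn here, read from left to right, is an electrocyclic ring opening of a cyclobutenone to a vinylketene.

How high is the saddle point on this way? From which point is that height counted? What do other levels make of the same geometries, and what does a surrounding solvent add?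

Take the height first. What follows is electronic energy at ωB97M-V/def2-TZVP on geometries from B3LYP-D3(BJ)/def2-SVP in the gas phase wherever nothing else is named, with each barrier counted from the reactant at its lowest located minimum. The calculation gives a barrier of 33.9 kcal/mol in electronic energy above the reactant at its lowest located minimum at ωB97M-V/def2-TZVP//B3LYP-D3(BJ)/def2-SVP in the gas phase.

Now the starting point of that count. One molecule enters the step, so the count starts on that molecule. A second starting point lies at the reactant end of the path, and the same saddle point carries a barrier of 33.9 kcal/mol in electronic energy above the minimum at the reactant end of the path at ωB97M-V/def2-TZVP//B3LYP-D3(BJ)/def2-SVP in the gas phase.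

Next come the levels, with the geometries held fixed. The barrier in electronic energy above the reactant at its lowest located minimum in the gas phase, always with the saddle point and the minima on both sides as optimised at B3LYP-D3(BJ)/def2-SVP, comes to 30.4 kcal/mol at B3LYP-D3(BJ)/def2-SVP, 31.7 kcal/mol at PBE0-D3(BJ)/def2-TZVP, 36.4 kcal/mol at ωB97X-D/def2-SVP, 34.2 kcal/mol at ωB97X-D/def2-TZVP and 33.9 kcal/mol at ωB97M-V/def2-TZVP.

Each of these can be set against the level that made the geometries. Going from B3LYP-D3(BJ)/def2-SVP to PBE0-D3(BJ)/def2-TZVP//B3LYP-D3(BJ)/def2-SVP, in electronic energy in the gas phase, raises the barrier, counted from the reactant at its lowest located minimum, by 1.3 kcal/mol. Then, going from B3LYP-D3(BJ)/def2-SVP to ωB97X-D/def2-SVP//B3LYP-D3(BJ)/def2-SVP, in electronic energy in the gas phase, raises the barrier, counted from the reactant at its lowest located minimum, by 6.0 kcal/mol. The third comparison is this: going from B3LYP-D3(BJ)/def2-SVP to ωB97X-D/def2-TZVP//B3LYP-D3(BJ)/def2-SVP, in electronic energy in the gas phase, raises the barrier, counted from the reactant at its lowest located minimum, by 3.8 kcal/mol.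

What remains is the surrounding solvent, treated as a continuum in two models for each of two solvents. Going from the gas phase to a conductor-like polarizable continuum model of toluene at B3LYP-D3(BJ)/def2-SVP, in electronic energy, moves the barrier, counted from the reactant at its lowest located minimum, by 0.3 kcal/mol, which counts as about the same, and going from the gas phase to the SMD (solvation model based on density) continuum model of toluene at B3LYP-D3(BJ)/def2-SVP, in electronic energy, moves the barrier, counted from the reactant at its lowest located minimum, by 0.5 kcal/mol, which counts as about the same. For the second solvent, going from the gas phase to a conductor-like polarizable continuum model of acetonitrile at B3LYP-D3(BJ)/def2-SVP, in electronic energy, moves the barrier, counted from the reactant at its lowest located minimum, by 0.5 kcal/mol, which counts as about the same, and going from the gas phase to the SMD (solvation model based on density) continuum model of acetonitrile at B3LYP-D3(BJ)/def2-SVP, in electronic energy, moves the barrier, counted from the reactant at its lowest located minimum, by 0.7 kcal/mol, which counts as about the same.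

Where does the open chain stand against the ring? The path shows a reaction energy in electronic energy between the minima at the two ends of the path at B3LYP-D3(BJ)/def2-SVP in the gas phase that comes to 12.9 kcal/mol. It also shows a reaction energy in electronic energy between the minima at the two ends of the path at ωB97M-V/def2-TZVP//B3LYP-D3(BJ)/def2-SVP in the gas phase that comes to 14.8 kcal/mol.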